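I begin with the step as drawn: `C[C:8](=O)[O:4][N-:6][C:3](=[O:1])[C:7]1(c2ccoc2)CCC1>>C[C:8](=O)[O-:4].c1cc([C:7]2([N:6]=[C:3]=[O:1])CCC2)co1`. The negative charge sits on N6. N6 has two neighbours, O4 and C3. O4 carries an acetyl group through C8. C3 is a carbonyl carbon with O1 on it, and its other neighbour is C7. C7 belongs to a four-membered carbon ring and also bears a furan ring, attached at that ring's third position. Now I compare the two sides. C7-N6 forms. C7-C3 breaks. N6-O4 breaks. C3-N6 rises to a double bond. O4 leaves with the acetyl group as the acetate ion, and the ring carbon C7 ends up on nitrogen.

The step drawn here, read from left to right, is a Lossen rearrangement of an O-acyl hydroxamate anion to an isocyanate and a carboxylate ion.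

That gives me one saddle point between these two sides, and I want its height. Which number do I call the barrier? How far does that number move when I change the kind of energy? How far does it move when I keep the geometries and change the level? I take these questions in that order.

I fix my convention now: unless the sentence names something else, read every energy as electronic energy at ωB97M-V/def2-TZVP on geometries from B3LYP-D3(BJ)/ma-def2-SVP (with p functions on hydrogen) in a conductor-like polarizable continuum model of water and every barrier as measured from the reactant at its lowest located minimum; the geometries were optimised in that medium too. The calculation gives this step a barrier of 29.5 kcal/mol above the reactant at its lowest located minimum, in electronic energy at ωB97M-V/def2-TZVP//B3LYP-D3(BJ)/ma-def2-SVP (with p functions on hydrogen) in a conductor-like polarizable continuum model of water.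

That is my starting value, and I go through the kinds of energy one at a time. Zero-point energy is the vibrational energy that a molecule retains even in its lowest vibrational state. Including it, I have a barrier of 26.7 kcal/mol above the reactant at its lowest located minimum, in electronic energy with zero-point energy at ωB97M-V/def2-TZVP//B3LYP-D3(BJ)/ma-def2-SVP (with p functions on hydrogen) in a conductor-like polarizable continuum model of water. Enthalpy is my next stop, and there I write down a barrier of 27.3 kcal/mol above the reactant at its lowest located minimum, in enthalpy at ωB97M-V/def2-TZVP//B3LYP-D3(BJ)/ma-def2-SVP (with p functions on hydrogen) in a conductor-like polarizable continuum model of water.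

Free energy comes next, and I start with harmonic vibrations. For that treatment I note a barrier of 25.8 kcal/mol above the reactant at its lowest located minimum, in free energy (harmonic, 1 atm) at ωB97M-V/def2-TZVP//B3LYP-D3(BJ)/ma-def2-SVP (with p functions on hydrogen) in a conductor-like polarizable continuum model of water. Then I switch the treatment of the low modes, and I note a barrier of 26.0 kcal/mol above the reactant at its lowest located minimum, in free energy (low modes after Grimme, 1 atm) at ωB97M-V/def2-TZVP//B3LYP-D3(BJ)/ma-def2-SVP (with p functions on hydrogen) in a conductor-like polarizable continuum model of water.

The standard state is the last switch on my list. The harmonic treatment now carries a barrier of 25.8 kcal/mol above the reactant at its lowest located minimum, in free energy (harmonic, 1 M) at ωB97M-V/def2-TZVP//B3LYP-D3(BJ)/ma-def2-SVP (with p functions on hydrogen) in a conductor-like polarizable continuum model of water. The low-mode treatment now carries a barrier of 26.0 kcal/mol above the reactant at its lowest located minimum, in free energy (low modes after Grimme, 1 M) at ωB97M-V/def2-TZVP//B3LYP-D3(BJ)/ma-def2-SVP (with p functions on hydrogen) in a conductor-like polarizable continuum model of water.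

I run the same ladder at the level of the geometries themselves, taking two rungs. The barrier, counted from the reactant at its lowest located minimum, falls by 2.8 kcal/mol when electronic energy with zero-point energy takes the place of electronic energy at B3LYP-D3(BJ)/ma-def2-SVP (with p functions on hydrogen) in a conductor-like polarizable continuum model of water. The barrier, counted from the reactant at its lowest located minimum, falls by 3.5 kcal/mol when free energy (low modes after Grimme, 1 M) takes the place of electronic energy at B3LYP-D3(BJ)/ma-def2-SVP (with p functions on hydrogen) in a conductor-like polarizable continuum model of water.

Now I go back to electronic energy, hold every structure still and change only the level. Keeping the structures of the saddle point and of the minima on both sides as B3LYP-D3(BJ)/ma-def2-SVP (with p functions on hydrogen) gave them, the barrier in electronic energy above the reactant at its lowest located minimum in a conductor-like polarizable continuum model of water is 24.2 kcal/mol at B3LYP-D3(BJ)/ma-def2-SVP (with p functions on hydrogen), 30.3 kcal/mol at M06-2X/def2-TZVP, 26.7 kcal/mol at PBE0-D3(BJ)/def2-TZVP, 28.4 kcal/mol at ωB97X-D/def2-TZVP and 29.5 kcal/mol at ωB97M-V/def2-TZVP.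

That leaves the far side of the saddle point, the acetate ion and the isocyanate. The path ends with a reaction energy of -31.4 kcal/mol between the minima at the two ends of the path, in electronic energy at ωB97M-V/def2-TZVP//B3LYP-D3(BJ)/ma-def2-SVP (with p functions on hydrogen) in a conductor-like polarizable continuum model of water. The geometry level gives a reaction energy of -36.3 kcal/mol between the minima at the two ends of the path, in electronic energy at B3LYP-D3(BJ)/ma-def2-SVP (with p functions on hydrogen) in a conductor-like polarizable continuum model of water.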